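Start with what sits on each reacting atom. The dipole is `[CH2:3]=[NH+:9][CH2-:6]`. C3 and C6 are methylene ends with two hydrogens each, and the nitrogen between them, N9, carries one hydrogen. As drawn, C3 is double-bonded to N9, N9 has the formal positive charge, and C6 has the formal negative charge. Those hydrogens are all the dipole carries. The alkene is `C[C:2](C)=[CH:8]CC#N`. C2 carries two methyl groups, and C8 carries one hydrogen and a cyanomethyl group, which is a methylene link ending in the cyano group.

The whole change as drawn is `[CH2:3]=[NH+:9][CH2-:6].C[C:2](C)=[CH:8]CC#N>>C[C:2]1(C)[CH2:3][NH:9][CH2:6][C@@H:8]1CC#N`. Two bonds form, C3-C2 and C6-C8, and a ring of five atoms closes through C2, C3, N9, C6 and C8. C2-C8 drops to a single bond, and C3-N9 drops to a single bond. The formal charges are gone from the product, and N9 is a ring amine nitrogen that keeps its hydrogen. The cyano group stays outside the ring, joined to C8 through its methylene link, and none of its bonds change as drawn.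

For someone planning this ring, the fork is a matter of how the two molecules approach each other. Both paths make the same two bonds, and on both the reacting atoms form a ring of five atoms at the transition state. They go by the names exo and endo, and the cyanomethyl group is the reference for those names. The exo path leads to `C[C:2]1(C)[CH2:3][NH:9][CH2:6][C@@H:8]1CC#N` and the endo path leads to `C[C:2]1(C)[CH2:3][NH:9][CH2:6][C@H:8]1CC#N`. The two drawings differ at C8 and nowhere else: they are mirror images, and the hand drawn is arbitrary, since each path gives both enantiomers equally.

The forecaster reasoned that the two methyl groups on C2 would weigh on both paths alike. The forecaster judged that the cyanomethyl group would be what separates the paths. The forecaster reasoned that on the exo path this group would face open space. On the endo path the forecaster expected that the flexible methylene link would let the cyano nitrogen swing toward the hydrogen on N9. The forecaster thought that this weak contact would bring some stabilisation with no solvent there to compete. The forecaster argued that the hydrogens on the dipole would add a small penalty. The forecaster expected that the endo path would have the lower barrier, and that the gap would be what the contact left over after that penalty.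

The level is ωB97M-V/def2-TZVP//B3LYP-D3(BJ)/def2-SVP in the gas phase, the energies are given in electronic energy and a barrier is counted from the separated molecules, unless something else is named. On the two barriers, the blind forecast that the endo path would have the lower barrier holds: the barrier in electronic energy above the separated molecules at ωB97M-V/def2-TZVP//B3LYP-D3(BJ)/def2-SVP in the gas phase on the endo path, -1.9 kcal/mol, is lower than that on the exo path, 1.3 kcal/mol. The blind forecast of 1.5 kcal/mol for the gap by which the endo path would lie below the other, both barriers taken in electronic energy above the separated molecules at ωB97M-V/def2-TZVP//B3LYP-D3(BJ)/def2-SVP in the gas phase, came out 1.7 kcal/mol too small, which counts as a hit.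

A chemist planning this ring asks about the fork between exo and endo first. The endo path is favoured over the exo path, of the paths computed, and the barrier in electronic energy above the separated molecules at ωB97M-V/def2-TZVP//B3LYP-D3(BJ)/def2-SVP in the gas phase of the endo path lies 3.2 kcal/mol below that of the exo path.

Now the two products. The reaction energy in electronic energy between the separate, relaxed molecules of the two sides at ωB97M-V/def2-TZVP//B3LYP-D3(BJ)/def2-SVP in the gas phase on the exo path, -72.4 kcal/mol, and that on the endo path, -72.4 kcal/mol, are about the same.

That leaves the transition states themselves, and here by bond order is meant the Wiberg bond order in the IAO basis, by charge the IAO charge, at B3LYP-D3(BJ)/def2-SVP. The transition state is early in both paths. Anyone drawing arrows for this ring wants to see how the two new bonds share the work. At the exo transition state, C3-C2 and C6-C8 are about equally far along, and at the endo transition state, C3-C2 and C6-C8 are about equally far along. Placing the two structures side by side, the two paths are about the same in the share of its change in bond order that C3-C2 has made, the share of its change in bond order that C6-C8 has made, the charge on C3, the charge on C6, the charge on C2 and the charge on C8, all at the transition state.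

One further pair of barriers comes from the method behind the optimised structures: the barrier in electronic energy above the separated molecules at B3LYP-D3(BJ)/def2-SVP in the gas phase on the endo path, -5.0 kcal/mol, is lower than that on the exo path, -1.2 kcal/mol.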